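In `C/[N:9]=[C:1](\C)[O:3][c:2]1ccccc1-c1ccoc1>>C[N:9]([C:1](C)=[O:3])[c:2]1ccccc1-c1ccoc1` the bonds to account for are C2-N9, which forms, and C2-O3, which breaks. As drawn, from left to right, this step is a Chapman rearrangement.

The left side is an aryl imidate, a neutral molecule with one carbon, C1, at the centre of the reacting unit. C1-N9 is drawn as a double bond there, with a methyl group on N9 and a methyl group on C1, and the drawing places those two methyl groups on the same side of that double bond. O3 is the bridge between C1 and the benzene ring, and C2 is the ring carbon that holds it. The ring carbon next to C2 bears a furan ring, bonded through a furan carbon that has no bond to the furan oxygen.

The right side is a tertiary amide, also neutral, made of the same atoms. Its nitrogen, N9, is now the atom bound to the benzene ring at C2, and O3 has become the carbonyl oxygen, with a bond to C1 alone. C1-N9 drops to a single bond, the amide bond of the product. O3-C1 rises to a double bond. The methyl group on C1 makes this amide an acetamide, and the methyl group on N9 leaves that nitrogen with no hydrogen.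

The class is one in which one molecule becomes another; each reaction energy is the difference between the reactant and the product, each at its lowest located minimum: what the product side has, less what the reactant side has; everything here is at B3LYP-D3(BJ)/def2-SVP in the gas phase, the geometries and harmonic frequencies too. For this step the calculation gives a reaction energy of -21.8 kcal/mol in electronic energy and of -20.9 kcal/mol with zero-point energy: its correction is +0.9 kcal/mol. Every vibration keeps some energy even at absolute zero, its zero-point energy; as many molecules leave as entered, and what changes is how stiff the vibrations are. Leaving the class aside and counting all 14,077 computed steps in which one molecule becomes another, none larger than 26 non-hydrogen atoms, the median correction is 0.0 kcal/mol, four in five from -0.9 kcal/mol to +1.8 kcal/mol; for any such step of a class not counted here the electronic reaction energy stands as the estimate; margin 1.8 kcal/mol. In this one class 151 steps are counted: median correction +0.6 kcal/mol, four fifths of them between +0.3 kcal/mol and +0.8 kcal/mol; the step told here stands over that range. The reaction energy with zero-point energy of a further step of this class is estimated by its electronic reaction energy plus 0.6 kcal/mol, the margin being 0.3 kcal/mol, that range's farthest reach from its median; a margin here is on the correction alone, not on the reaction energy's own accuracy. Worked on this step, the rule by the count of molecules keeps -21.8 kcal/mol; computed: -20.9 kcal/mol; 0.9 kcal/mol apart, inside the count's margin of 1.8 kcal/mol. The class's rule, worked likewise: -21.8 kcal/mol plus 0.6 kcal/mol gives -21.2 kcal/mol, 0.3 kcal/mol from the computed -20.9 kcal/mol, inside the class's margin of 0.3 kcal/mol; here the class's rule comes nearer; a step beyond the end of the class's range that lies nearer the median can still lie inside the class's margin, which is that range's longer side.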